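The bonds to make in `C/[N+:1]([CH2-:5])=[CH:3]/C#N.CO[C:7](C)=[CH2:8]>>CO[C@@:7]1(C)[CH2:5][N:1](C)[C@@H:3](C#N)[CH2:8]1` are C3-C8 and C5-C7. The step drawn here, read from left to right, is a 1,3-dipolar cycloaddition of an azomethine ylide to an alkene. The ylide `[CH2-:5]/[N+:1](C)=[CH:3]\C#N` offers a chain of three atoms: C3, N1 and C5. N1 stands in the middle with a methyl group and the formal positive charge, and it carries a double bond to C3. C3 holds one hydrogen and a cyano group. C5 is a methylene end with the formal negative charge. The alkene `[CH2:8]=[C:7](C)OC` has its double bond between C7 and C8. C7 carries a methoxy group and a methyl group, and C8 is a terminal methylene. As drawn, the cyano-bearing C3 joins the methylene C8, while the methylene C5 joins the substituted C7. C8-C7 drops to a single bond, and so does N1-C3. The product `CO[C@:7]1(C)[CH2:8][C@H:3](C#N)[N:1](C)[CH2:5]1` has a new saturated five-membered ring made up of N1, C3, C8, C7 and C5. Its nitrogen N1 is now a neutral amine, and C3 and C7 are now stereocentres. The geometries come from B3LYP-D3(BJ)/def2-SVP; the barriers, electronic energies in the gas phase, count from the separated molecules. -10.2 kcal/mol: by so much this step's barrier moves from B3LYP/def2-SVP, 16.0 kcal/mol, to B3LYP-D3(BJ)/def2-SVP, 5.8 kcal/mol. Of its class 61 steps are computed alike: for them that move has a median of -9.1 kcal/mol, and eight of ten lie between -10.1 kcal/mol and -7.9 kcal/mol: this step lies under the lower end of that span. Take the barrier at B3LYP/def2-SVP of a next step computed alike and add the median of its class; the barrier at B3LYP-D3(BJ)/def2-SVP should lie within 1.2 kcal/mol of that: in the class itself that held for eight of ten or more of the steps. Left as it stands, this step's 16.0 kcal/mol at B3LYP/def2-SVP lies 10.2 kcal/mol from its barrier at B3LYP-D3(BJ)/def2-SVP; the sum with the median, 6.9 kcal/mol, is 1.1 kcal/mol off, within the allowance; the allowance is the greater distance from the median to an end of the span, so a step past the end nearer the median may still lie within it. This step is one of the 61 steps counted.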